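A: Start with what is drawn. In `COC(=O)c1ccc([C:2]2=[C:1](C)[CH2:3]S[CH2:4]2)cc1` the ring carries a 4-(methoxycarbonyl)phenyl group on C2, a methyl group on C1 and a sulfur between C3 and C4. In `COC(=O)O[C:2]1=[C:1](C)[CH2:3]S[CH2:4]1` the group on C2 is methoxycarbonyloxy, and the rest is alike.

B: What happens to these rings, and where does the group stand relative to the reacting atoms?

A: The step is `COC(=O)c1ccc([C:2]2=[C:1](C)[CH2:3]S[CH2:4]2)cc1>>COC(=O)c1ccc(-[c:2]2[c:1](C)[cH:3]s[cH:4]2)cc1.[H][H]`, with the same change in the other member. H3-C3 and C4-H4 break, and H3-H4 forms. C1-C2 drops to a single bond, while C3-C1 and C2-C4 gain double-bond character. C2 itself gives up no hydrogen; it is bonded to C4, the carbon that gives up H4.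

B: What would one expect from the structures alone?

A: The forecaster mistakenly pictured the electron pairs of the two departing carbon-hydrogen bonds being pushed into the ring, when only one pair stays in the ring and the other leaves in the H3-H4 bond. On the forecaster's picture, a group on C2 that could accept the density pushed into the ring should ease the step. The forecaster judged the aryl ester a conjugating acceptor that would keep drawing charge away from C2. The carbonate oxygen was expected to donate its lone pair into the ring and make the transition structure less comfortable. The inductive pull of its carbonyl should offset this only in part. The forecaster expected a lower barrier for the 4-(methoxycarbonyl)phenyl member and guessed a figure for the gap.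

B: And the barriers?

A: The level is ωB97M-V/def2-TZVP//B3LYP-D3(BJ)/def2-SVP in the gas phase, the energies are given in electronic energy and a barrier is counted from the reactant at its lowest located minimum, unless something else is named. The blind forecast that the 4-(methoxycarbonyl)phenyl member would have the lower barrier holds: the barrier in electronic energy above the reactant at its lowest located minimum at ωB97M-V/def2-TZVP//B3LYP-D3(BJ)/def2-SVP in the gas phase for the methoxycarbonyloxy member, 65.5 kcal/mol, is higher than that for the 4-(methoxycarbonyl)phenyl member, 62.7 kcal/mol.

B: The size of the gap?

A: The barrier in electronic energy above the reactant at its lowest located minimum at ωB97M-V/def2-TZVP//B3LYP-D3(BJ)/def2-SVP in the gas phase of the 4-(methoxycarbonyl)phenyl member lies 2.8 kcal/mol below that of the methoxycarbonyloxy member. The blind forecast of 1.5 kcal/mol for the gap by which the 4-(methoxycarbonyl)phenyl member would lie below the other, both barriers taken in electronic energy above the reactant at its lowest located minimum at ωB97M-V/def2-TZVP//B3LYP-D3(BJ)/def2-SVP in the gas phase, came out 1.3 kcal/mol too small, which counts as a hit.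

B: Now the transition states. The group stands on C2, and C4 is its neighbour. What happens at C4-H4, and at H3-C3?

A: Bond orders are Wiberg bond orders in the IAO basis and charges are IAO charges, at B3LYP-D3(BJ)/def2-SVP. In the optimised structure, H3-C3 at the transition state of the 4-(methoxycarbonyl)phenyl member, 1.55 Å, and C4-H4, 1.54 Å, are about the same. As for progress, H3-C3 and C4-H4 are about equally far along at the transition state of the 4-(methoxycarbonyl)phenyl member.

B: And with the methoxycarbonyloxy group on C2?

A: Its optimised structure gives the same kind of pair: H3-C3 at the transition state of the methoxycarbonyloxy member, 1.54 Å, and C4-H4, 1.55 Å, are about the same. In terms of progress, at the transition state of the methoxycarbonyloxy member, C4-H4 and H3-C3 are about equally far along.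

B: What of H3-H4, the bond that forms, and the charges on the atoms that exchange hydrogen?

A: Set side by side, the two members are about the same in the H3-H4 distance, the H3-C3 distance, the C4-H4 distance, the charge on H3, the charge on C3 and the charge on H4, all at the transition state.

B: What charge does C4 carry, right beside the group?

A: The calculation has C4 with a charge of -0.27 e at the transition state of the 4-(methoxycarbonyl)phenyl member, beside C4 with a charge of -0.29 e at the transition state of the methoxycarbonyloxy member.

B: Where on the path does the saddle point stand?

A: The transition state is central in both members.

B: And where does the step end?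

A: At the far side of the path, the reaction energy in electronic energy between the separate, relaxed molecules of the two sides at ωB97M-V/def2-TZVP//B3LYP-D3(BJ)/def2-SVP in the gas phase for the 4-(methoxycarbonyl)phenyl member, 16.5 kcal/mol, is lower than that for the methoxycarbonyloxy member, 18.3 kcal/mol.

B: What do the barriers look like at the level that gave the geometries?

A: The barrier in electronic energy above the reactant at its lowest located minimum at B3LYP-D3(BJ)/def2-SVP in the gas phase for the 4-(methoxycarbonyl)phenyl member, 59.2 kcal/mol, is lower than that for the methoxycarbonyloxy member, 61.9 kcal/mol.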